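What could a forecaster see in this case, and what could it not? It saw the two structures, the bonds that change between them, the level of theory and the medium; it saw no number of the calculation, neither an energy nor a distance nor a charge. The step as drawn is `COC(=O)C[C:4](CC(=O)OC)([SiH3:2])[C:3]#[N:5]>>COC(=O)C[C:4](CC(=O)OC)=[C:3]=[N:5][SiH3:2]`. The step drawn here, read from left to right, is a 1,3 shift of silicon from carbon to nitrogen in alpha-silyl nitriles.

On the left, C4 is a quaternary carbon: it carries the silyl group, the cyano group through C3, and two methylene arms, each ending in a methyl ester. On the right, C4 is doubly bonded to C3, C3 is doubly bonded to N5, and the silyl group is attached to N5. Si2-C4 breaks and Si2-N5 forms, while C4-C3 rises to a double bond and C3-N5 drops to a double bond. The drawing alone gives no height for the path and no geometry for its saddle point.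

From these structures the forecaster pictured a bridging arrangement in which Si2 would be bound to C4 and N5 at once, with C3 as a further corner. The forecaster expected the angle at C3 to bend as silicon spanned the gap from C4 to N5, and it reasoned that this bending should show in the barrier. Then the forecaster guessed a value for the barrier from this picture. The forecaster judged that the two ester arms would lend the new C4-C3 double bond little electronic help, because of the intervening methylene groups. The forecaster expected the product to lie above the reactant in energy. It reasoned that the transition state should therefore be late and should resemble the product more than the reactant. Si2-C4 should be stretched well beyond a normal silicon-carbon distance at that point, and Si2-N5 should stand close to its final length. The forecaster guessed a value for each of these two distances as well.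

Energies first. The level is ωB97M-V/def2-TZVP//B3LYP-D3(BJ)/def2-SVP in the gas phase, the energies are given in electronic energy and a barrier is counted from the minimum at the reactant end of the path, unless something else is named. For the step as drawn, the calculation gives a 46.8 kcal/mol barrier above the minimum at the reactant end of the path, in electronic energy at ωB97M-V/def2-TZVP//B3LYP-D3(BJ)/def2-SVP in the gas phase. The blind forecast of 32.0 kcal/mol for the barrier in electronic energy above the minimum at the reactant end of the path at ωB97M-V/def2-TZVP//B3LYP-D3(BJ)/def2-SVP in the gas phase was 14.8 kcal/mol too low. Next comes a 6.9 kcal/mol reaction energy between the minima at the two ends of the path, in electronic energy at ωB97M-V/def2-TZVP//B3LYP-D3(BJ)/def2-SVP in the gas phase.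

Geometry follows, at the two bonds to silicon. The breaking bond starts from Si2-C4 at 1.95 Å at the reactant end of the path and stands at Si2-C4 at 2.44 Å at the transition state. The forecast of 2.35 Å for Si2-C4 was 0.09 Å too short, which counts as a hit. The forming bond ends at Si2-N5 at 1.76 Å at the product end of the path, and the optimised saddle point has Si2-N5 at 2.18 Å at the transition state. The forecast of 2.05 Å for Si2-N5 was 0.13 Å too short, which counts as a hit. Even so, at the transition state Si2-N5 stands farther from its final length than the forecaster expected.

The remaining question is the look of the saddle point. Bond orders are Wiberg bond orders in the IAO basis and charges are IAO charges, at B3LYP-D3(BJ)/def2-SVP. Silicon carries a charge of 0.65 e on Si2 at the reactant end of the path and a charge of 0.85 e on Si2 at the transition state. N5 carries a charge of -0.24 e on N5 at the reactant end of the path and a charge of -0.37 e on N5 at the transition state. C4 carries a charge of -0.23 e on C4 at the reactant end of the path and a charge of -0.19 e on C4 at the transition state. Around silicon the calculation has a bond order of 0.25 for Si2-N5 and a bond order of 0.22 for Si2-C4. The carbon and nitrogen chain shows a bond order of 1.30 for C4-C3 and a bond order of 2.29 for C3-N5. Si2-N5 has made 27% of its change in bond order, and Si2-C4 has made 77% of its change in bond order. At the transition state, Si2-N5 is less advanced than Si2-C4. On average the two forming and breaking bonds stand at 52% of their change in bond order at the transition state, and the structure has a synchronicity of 0.53 at the transition state. Along the path the bonds change in one stage. The blind forecast that the transition state would be late does not hold: this is a central transition state.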